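A: On seeing `C[C@H]1[CH2:4][O:8]C1=O`, the forecaster thought of a loss of dihydrogen from a single carbon. Both hydrogens sit on the ring methylene carbon C4, next to the ring oxygen O8.

B: What do the drawn structures demand?

A: C4-H4a breaks and C4-H4b breaks. H4a-H4b forms. The reacting atoms make a ring of three atoms. The products are `C[C@H]1[C-:4]=[O+:8]C1=O` and `[H][H]`, with formal charges drawn on O8 and C4.

B: How did the forecaster get to a barrier?

A: The forecaster reasoned that giving up two bonds to hydrogen for one new bond should be costly. It reasoned that the lone pair on O8 would help the divalent carbon. That help was expected to be muted, because the forecaster held that the lone pair is already shared with the neighbouring carbonyl group. The forecaster expected a further cost from double-bond character inside a four-membered ring.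

B: And the look of the saddle point?

A: The forecaster judged that the step would be strongly uphill, so the transition state should resemble the products. The new bond between the hydrogens was expected to be almost made. The forecaster assumed that the departure would be uneven, with H4a expected to leave like a hydride and to be the more stretched of the two.

B: Then the geometry. Where do the three distances stand?

A: Both bonds to hydrogen start alike, with C4-H4a measuring 1.10 Å at the reactant end of the path and C4-H4b measuring 1.10 Å. At the saddle point the calculation gives 0.93 Å for H4a-H4b and 1.87 Å for C4-H4a and 1.29 Å for C4-H4b at the transition state.

B: Do the bond orders tell of the same unevenness?

A: A word on definitions: the bond orders are of Wiberg's kind, in the IAO basis and the charges are IAO charges, at B3LYP-D3(BJ)/def2-SVP. By that count, the bond order of C4-H4a at the transition state, 0.48, and that of C4-H4b, 0.53, are about the same. For the new bond the calculation gives a bond order of 0.43 for H4a-H4b at the transition state, and the three forming and breaking bonds have made 46% of their change in bond order on average.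

B: Is H4a like a hydride?

A: The calculation puts 0.14 e on H4a at the reactant end of the path and then -0.04 e on H4a at the transition state. Its partner carries 0.14 e on H4b.

B: Now the energies. What is the convention?

A: For these, what follows is electronic energy at ωB97M-V/def2-TZVP on geometries from B3LYP-D3(BJ)/def2-SVP in the gas phase wherever nothing else is named, with each barrier counted from the minimum at the reactant end of the path. The calculation gives a 99.6 kcal/mol barrier in electronic energy above the minimum at the reactant end of the path at ωB97M-V/def2-TZVP//B3LYP-D3(BJ)/def2-SVP in the gas phase. The two ends of the path are separated by a reaction energy of 83.9 kcal/mol in electronic energy between the minima at the two ends of the path at ωB97M-V/def2-TZVP//B3LYP-D3(BJ)/def2-SVP in the gas phase.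

B: Take the guesses one at a time, beginning with the height.

A: On the height, the blind forecast of 90.0 kcal/mol for the barrier in electronic energy above the minimum at the reactant end of the path at ωB97M-V/def2-TZVP//B3LYP-D3(BJ)/def2-SVP in the gas phase came out 9.6 kcal/mol too low.

B: The distance between the hydrogens?

A: There, the blind forecast of 0.98 Å for H4a-H4b at the transition state came out 0.05 Å too long, which counts as a hit.

B: The stretched bond to H4a?

A: For that one, the forecast of 1.50 Å for C4-H4a came out 0.37 Å too short.

B: And the place of the saddle point on the path?

A: On that, the blind forecast that the transition state would be late does not hold: the transition state is central.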